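Bonds to make and break, by atom label, all read off this reaction: `C[N-:6][N+:5]#[C:2]C(F)(F)F.CC[C:7](C)=[CH2:3]>>CC[C@:7]1(C)[C:2](C(F)(F)F)=[N:5][N:6](C)[CH2:3]1`. As drawn, from left to right, this step is a 1,3-dipolar cycloaddition of a nitrile imine to an alkene.

Two bonds form, C2-C7 and N6-C3, and neither partner loses a bond outright. C2-N5 is a triple bond as drawn in the reactant and a double bond as drawn in the product. C7-C3 drops to a single bond.

Note to self on the nitrile imine `C[N-:6][N+:5]#[C:2]C(F)(F)F`: its three reacting atoms run C2, N5, N6 in a chain. C2 carries the trifluoromethyl group. N5 has the formal positive charge and bears nothing beyond its two neighbours, C2 and N6. N6 has the formal negative charge and carries a methyl group.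

Now the alkene `[CH2:3]=[C:7](C)CC`. Its double bond lies between C7 and C3. C3 is a bare methylene end with two hydrogens. C7 bears a methyl group and an ethyl group and has no hydrogen of its own.

Watch the pairing of the ends, easy to mix up later: the carbon end of the nitrile imine, C2, joins the substituted alkene carbon, C7, and the nitrogen end, N6, joins the methylene end, C3.

The product `CC[C@@:7]1(C)[CH2:3][N:6](C)[N:5]=[C:2]1C(F)(F)F` has a new five-membered ring, made up of C7, C2, N5, N6 and C3, and no formal charges. C7 is now a quaternary carbon, drawn with a defined configuration, and bears the methyl and ethyl groups plus C2 and C3. C2 bears the trifluoromethyl group, C7 and a double bond to N5, and N6 bears its methyl group, N5 and C3.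

Counted from the separated molecules: electronic energies, gas phase, geometries from B3LYP-D3(BJ)/def2-SVP throughout. This step's barrier reads 3.5 kcal/mol at B3LYP-D3(BJ)/def2-SVP and 7.8 kcal/mol at B3LYP-D3(BJ)/def2-TZVP, a move by +4.3 kcal/mol. For that change the class's median is +2.6 kcal/mol over 173 steps computed alike; eight of ten lie between +2.1 kcal/mol and +3.9 kcal/mol; this step lies over the upper end of that span. In eight of ten or more of these steps the class's median, added to the barrier at B3LYP-D3(BJ)/def2-SVP, gave the barrier at B3LYP-D3(BJ)/def2-TZVP to within 1.3 kcal/mol: on a next step of the class computed alike allow for that much. This step's own sum, 6.1 kcal/mol, misses its barrier at B3LYP-D3(BJ)/def2-TZVP by 1.7 kcal/mol: more than the allowance.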